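Start with the groups on the reacting atoms, as drawn: `C[Si:6](C)(C)[N:1](c1cccc(Cl)c1)[CH:7]=[O:3]>>C[Si:6](C)(C)[O:3]/[CH:7]=[N:1]/c1cccc(Cl)c1`. The step drawn here, read from left to right, is a 1,3-shift of a silyl group from nitrogen to oxygen.

On the left stands a formamide with three groups on its nitrogen N1: a trimethylsilyl group through Si6, a chlorophenyl ring with the chlorine meta to N1, and the formyl carbon C7. Si6 bears three methyl groups, and N1 is its fourth neighbour. C7 bears one hydrogen, and its other two neighbours are N1 and the carbonyl oxygen O3. O3 is drawn with C7 as its sole neighbour, through a double bond. N1 and O3 are joined through C7 alone, with no bond drawn between them.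

Four bonds change, all among these four atoms. Si6-N1 breaks and Si6-O3 forms, which makes one bond lost and one new bond at silicon. N1-C7 rises to a double bond, and C7-O3 drops to a single bond. The rest of the drawing stays put: the three methyl groups remain on Si6, the ring with its chlorine remains on N1, and the hydrogen remains on C7.

The product on the right is a silyl formimidate. What is new in it: O3 now links Si6 to C7, N1 now has two neighbours, C7 and the ring, and the new double bond has O3 and the ring drawn trans across it. Both structures are neutral, and the two are isomers.

In this class one molecule passes through the saddle point; level, geometries and harmonic frequencies: B3LYP-D3(BJ)/def2-SVP, gas phase; both barriers count from the reactant at its lowest located minimum. Zero-point energy is what a molecule's vibrations keep at absolute zero; a barrier takes in its change from starting point to saddle point. A correction of -0.3 kcal/mol leads from 20.1 kcal/mol in electronic energy to 19.8 kcal/mol with zero-point energy. 104 reactions of the class are counted: their median correction is -0.5 kcal/mol, and four of five run from -0.8 kcal/mol to -0.3 kcal/mol. A margin of 0.3 kcal/mol around the electronic barrier less 0.5 kcal/mol took in at least four in five of these reactions: keep it for a further reaction. What the median correction gives here, 19.6 kcal/mol, misses the computed 19.8 kcal/mol by 0.2 kcal/mol: inside the margin.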